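`COC(=O)[N-:5][N+:1](C)=[CH2:2].C[C:6]#[CH:9]>>COC(=O)[N:5]1[N:1](C)[CH2:2][CH:9]=[C:6]1C`

`COC(=O)[N-:5][N+:1](C)=[CH2:2].OC[C:6]#[CH:9]>>COC(=O)[N:5]1[N:1](C)[CH2:2][CH:9]=[C:6]1CO`

One class holds both reactions shown: taken from left to right as drawn, either one is a 1,3-dipolar cycloaddition of an azomethine imine to an alkyne.

One group separates the two reactions: C6 of the alkyne carries a methyl group in the methyl member and a hydroxymethyl group in the hydroxymethyl member. The left-hand side of each reaction holds two molecules. One is the azomethine imine, common to both members, in which N1 bears the positive formal charge and a double bond to the methylene carbon C2, while N5 bears the negative formal charge and the methyl ester group. The other is the alkyne, with C9 as its terminal carbon. The right-hand side holds one uncharged molecule with a five-membered ring of N5, N1, C2, C9 and C6. Its new bonds are C2-C9 and N5-C6. C2-N1 is a single bond on the right-hand side, and C9-C6, a triple bond on the left-hand side, is a double bond there. Every pair of atoms bonded on the left-hand side remains bonded on the right-hand side. The changed group sits directly on C6, an atom whose bonds change, on both sides: on an alkyne carbon in the reactant and on a ring carbon bonded to N5 in the product. The oxygen of the hydroxymethyl group stands one carbon away from C6.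

Both reaction energies are defined alike: the difference between the separate, relaxed molecules of the two sides, with the left-hand side subtracted; lower means further towards the negative; at 1.0 kcal/mol or less apart, two reaction energies are too close to call; the four numbers rest on the structures optimised at B3LYP-D3(BJ)/def2-SVP; the reaction energies compared are electronic ones, for the gas phase.

Taken at B3LYP-D3(BJ)/def2-SVP, the reaction energy is -67.7 kcal/mol in the methyl member's case and -75.2 kcal/mol in the hydroxymethyl member's; the hydroxymethyl member's reaction energy is the lower of the two, by 7.5 kcal/mol.

The reaction energies at B3LYP-D3(BJ)/def2-TZVP are -58.6 kcal/mol (the methyl member) and -64.5 kcal/mol (the hydroxymethyl member): a difference of 5.9 kcal/mol, and the hydroxymethyl member lies lower.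

The hydroxymethyl member's reaction energy less the methyl member's equals the energy of an exchange on paper, in which the hydroxymethyl member's reaction runs forwards and the methyl member's backwards.

The step from B3LYP-D3(BJ)/def2-SVP to B3LYP-D3(BJ)/def2-TZVP changes the reaction energy of the methyl member by +9.1 kcal/mol and that of the hydroxymethyl member by +10.7 kcal/mol; the difference reads -7.5 kcal/mol at B3LYP-D3(BJ)/def2-SVP and -5.9 kcal/mol at B3LYP-D3(BJ)/def2-TZVP and so changes by 1.6 kcal/mol.

From 257 reactions of this class 263 pairs were formed and counted: 0.4 kcal/mol is the median size of a difference's change, 9.1 kcal/mol that of a reaction energy's shift; in eight pairs out of ten the change is 0.8 kcal/mol or less; for the 197 pairs that can be ranked at B3LYP-D3(BJ)/def2-SVP, the ranking at B3LYP-D3(BJ)/def2-TZVP is the same in 189, reversed in none and too close to call in 8; the pairs counted for the class include this pair.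

Given a further pair from this class, take the difference at B3LYP-D3(BJ)/def2-TZVP to be its value at B3LYP-D3(BJ)/def2-SVP: within 0.8 kcal/mol of that value eight times out of ten; in 189 of the 197 ranked pairs the lower member stays the same; for a single reaction energy the median shift is 9.1 kcal/mol: at least twice a difference's 0.4 kcal/mol; whether either level is right in itself, these counts do not say.

Carried over unchanged, this pair's difference would be off by 1.6 kcal/mol, outside the 0.8 kcal/mol allowed; the ranking is the same both times: the hydroxymethyl member lies lower at B3LYP-D3(BJ)/def2-SVP and at B3LYP-D3(BJ)/def2-TZVP.

How often such an estimate holds was counted on some computed cases of the class; for further cases it may hold less often.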